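In `O=C[c:5]1o[n:7][c:9](O)[cH:8]1>>O=C[C:5]12O[N:7]1[C:9](O)=[CH:8]2` a formyl group sits on C5, a hydroxyl group on C9 and a single hydrogen on C8, while N7 carries no substituent. A carbon-nitrogen bond forms, an aromatic carbon-carbon bond becomes a double bond, an aromatic carbon-carbon bond becomes a single bond, an aromatic carbon-nitrogen bond becomes a single bond, an aromatic carbon-oxygen bond becomes a single bond and an aromatic nitrogen-oxygen bond becomes a single bond: this step and the other members of its class, steps that start from one molecule, taken from two public data sets and computed anew, share this pattern of bonds. In the steps of one class the same bonds change and the same ones share an atom; the members have at most 10 non-hydrogen atoms. The reactant is an isoxazole, a five-membered ring that runs from C5 through the ring oxygen to N7, then C9 and C8, and closes back on C5. C5 and N7 are not bonded to each other in this ring; the oxygen stands between them on one side, and C8 and C9 on the other. Reactant and product are isomers. A new bond C5-N7 forms across the ring. C5-C8 drops to a single bond, C9-N7 drops to a single bond, and C9-C8 rises to a double bond. The product is a fused bicycle: C5-N7 is the edge shared by a three-membered ring with the oxygen and a four-membered ring with C8 and C9. C5 now bears the formyl group, the oxygen, N7 and C8; N7 bears C5, C9 and the oxygen; and the double bond C9-C8 carries the hydroxyl group at C9 and the hydrogen at C8. The geometries come from B3LYP-D3(BJ)/def2-SVP; the barriers, electronic energies in the gas phase, count from the minimum at the reactant end of the path. The barrier of this step: 98.7 kcal/mol at B3LYP/def2-SVP; 99.1 kcal/mol at B3LYP-D3(BJ)/def2-SVP; the move, +0.4 kcal/mol. Eight of ten of the 33 steps of its class computed alike show a move between 0.0 kcal/mol and +0.7 kcal/mol, with a median of +0.4 kcal/mol: this step lies inside that span. The class's median move is small, +0.4 kcal/mol, so it is the allowance that counts; for a next step computed alike expect the barrier at B3LYP-D3(BJ)/def2-SVP within 0.4 kcal/mol of its barrier at B3LYP/def2-SVP plus the class's median: eight of ten or more of the counted steps lay inside. Left as it stands, this step's 98.7 kcal/mol at B3LYP/def2-SVP lies 0.4 kcal/mol from its barrier at B3LYP-D3(BJ)/def2-SVP; once the median is added the distance is 0.0 kcal/mol (the sum: 99.1 kcal/mol): within the allowance. The 33 steps counted include this step.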